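The forecaster's first thought on seeing `C[C:2](=O)[C@@H:6](N)[CH2:1]O` would be of a four-membered ring of reacting atoms. Let us put that ring on the board ourselves. C1 carries the hydroxyl group and H1, C6 carries the amino group, and C2 is the carbonyl carbon with its methyl group. C6 is bonded to both C1 and C2. Between reactant and products C2-H1 forms, C1-H1 breaks and C6-C2 breaks. The products are `N/[CH:6]=[CH:1]\O` and `C[CH:2]=O`. In the drawn structures C6-C1 rises to a double bond.

Now the reasoning from the structures alone. The forecaster reasoned that a hydrogen handed over inside so small a ring is poorly set up electronically, and it reasoned that charge separation could give little help. The barrier was therefore expected to stand above ordinary pericyclic values. The forecaster thought that the amino and hydroxyl groups would feed electrons into the new double bond. It reasoned that the nitrogen lone pair should ease any electron deficiency at C6, and that the carbonyl carbon should accept a hydride-like H1 reasonably well. These effects were expected to bring the barrier down somewhat. On geometry, the forecaster pictured C6-C2 as strongly stretched at the saddle point. The hydrogen was expected to sit roughly between its two carbons, with the new C2-H1 contact still long. The forecaster judged that the transition state would be central.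

We turn to what the calculation gives for the geometry. The saddle point shows 1.26 Å for C2-H1 and 1.68 Å for C1-H1 and 1.71 Å for C6-C2 at the transition state. H1 thus sits further towards C2 than the forecaster expected in placing it roughly between its two carbons. For the next numbers we need a convention: by bond order is meant the Wiberg bond order in the IAO basis, by charge the IAO charge, at B3LYP-D3(BJ)/def2-SVP on the data set's geometries. On how far each bond has come: C2-H1 stands at 66% of its change in bond order at the transition state, and C1-H1 stands at 75% of its change in bond order. For the carbon-carbon bond, C6-C2 stands at 28% of its change in bond order. The calculation also gives a C6-C1 bond order of 1.10. Over the ring, on average the three forming and breaking bonds stand at 57% of their change in bond order. The charges at the hydrogen and its acceptor are worth writing next to the ring: the calculation gives H1 with a charge of 0.03 e and C2 with a charge of 0.24 e.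

Now we need energies, and a word on how they are counted: energies are given in electronic energy at B3LYP-D3/TZVP in the gas phase, unless something else is named, and a barrier is counted from the reactant as the data set optimised it on its own. The energies are the RGD1 data set's own, at B3LYP-D3/TZVP; the set assigned the saddle point to this reaction with a trained classifier and reports no path followed from it at a DFT level; bond orders and charges are ours, at B3LYP-D3(BJ)/def2-SVP on the data set's geometries. For the forward direction the calculation gives a barrier of 75.8 kcal/mol in electronic energy at B3LYP-D3/TZVP in the gas phase (above the reactant as the data set optimised it on its own). Between the two sides it gives a reaction energy of 25.0 kcal/mol in electronic energy at B3LYP-D3/TZVP in the gas phase (between the molecules of the two sides, each as the data set optimised it on its own). For the way back it gives a reverse barrier of 50.8 kcal/mol in electronic energy at B3LYP-D3/TZVP in the gas phase (above the separate products, each as the data set optimised it on its own).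

That leaves the verdicts, item by item. On the look of the saddle point: the blind forecast that the transition state would be central holds: the saddle point is central. On the new bond to hydrogen: the blind forecast of 1.40 Å for C2-H1 at the transition state came out 0.14 Å too long, which counts as a hit. On the carbon-carbon bond: the forecast of 2.10 Å for C6-C2 came out 0.39 Å too long. On the height: the blind forecast of 65.0 kcal/mol for the barrier in electronic energy at B3LYP-D3/TZVP in the gas phase (above the reactant as the data set optimised it on its own) came out 10.8 kcal/mol too low.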